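`Br[C:4]([CH:8]=[CH2:3])=[CH2:9].CNC(=O)[CH:5]=[CH2:2]>>CNC(=O)[C@@H:5]1[CH2:3][CH:8]=[C:4](Br)[CH2:9][CH2:2]1`

`F[C:4]([CH:8]=[CH2:3])=[CH2:9].CNC(=O)[CH:5]=[CH2:2]>>CNC(=O)[C@H:5]1[CH2:3][CH:8]=[C:4](F)[CH2:9][CH2:2]1`

The two reactions drawn here belong to one class: read from left to right, each is a Diels-Alder reaction.

Both reactions use the same partner, the methyl amide of acrylic acid. Its reacting part is the carbon-carbon double bond C5-C2, and the amide group stands on C5. Both also use a diene built on the four-carbon chain C9, C4, C8, C3, with double bonds at C4-C9 and C3-C8. In each reaction two bonds form: C3-C5 and C9-C2. No bond breaks outright. C5-C2, C3-C8 and C4-C9 each drop to a single bond, and C8-C4 rises to a double bond. The one change lies on the diene: the bromo member carries a bromine atom on C4, and the fluoro member carries a fluorine atom on that same carbon. C4 gains no new bond to the partner, but it is directly bonded to C9, which does. Each product is a six-membered carbon ring running C5, C3, C8, C4, C9, C2, with its one remaining carbon-carbon double bond at C8-C4. The halogen stays on C4, on that double bond, and the amide group stays on C5, now a ring carbon.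

The energies in both media rest on the geometries optimised in the gas phase; a barrier means, for both members, the height above the separated molecules; gaps of 1.0 kcal/mol or less are left uncalled; the numbers compared are electronic energies at B3LYP-D3(BJ)/def2-SVP. For the bromo member the barrier in the gas phase is 9.7 kcal/mol, for the fluoro member it is 11.4 kcal/mol: the bromo member has the lower one, by 1.7 kcal/mol. In a conductor-like polarizable continuum model of toluene one finds a barrier of 10.7 kcal/mol for the bromo member and of 12.4 kcal/mol for the fluoro member; the bromo member's is the lower by 1.7 kcal/mol. The barriers move by +1.0 kcal/mol for the bromo member and by +1.0 kcal/mol for the fluoro member between the gas phase and the conductor-like model of toluene; the gap, the fluoro member's barrier less the bromo member's, stays at +1.7 kcal/mol: no move, to the tenth. Taking the counted pairs of the class together, 3,493 pairs of 3,736 reactions, 0.4 kcal/mol is the median size of a barrier's move and 0.2 kcal/mol that of a gap's; eight of ten gaps move by 0.5 kcal/mol or less; counted over the 2,041 pairs whose gap is called in the gas phase: the same order in the conductor-like model of toluene in 1,891, the other order in none, too close to call in 150; this pair is among those counted. If a further pair of this class is in question, what the gap is in the gas phase serves as the estimate in the conductor-like model of toluene, and 0.5 kcal/mol is what eight of ten keep within; a barrier by itself moves by 0.4 kcal/mol in the median, at least twice as far as a gap (0.2 kcal/mol); none of these numbers says how accurate the continuum model is. Here the gap moves by 0.0 kcal/mol and so lies within the 0.5 kcal/mol that eight of ten keep; the order of the two holds, with the bromo member the lower in the gas phase as in the conductor-like model of toluene.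

How often such an estimate holds was counted on some computed cases of the class; for further cases it may hold less often.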